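The bonds to be made and broken all carry labels on their non-hydrogen atoms in this reaction: `[H]/[N:3]=[NH+:9]/[CH-:6]C.N[CH2:7]O>>C[CH:6]([NH:9][NH2:3])[CH:7](N)O`. Sorted by what happens to the bonds, this step stands with steps that start from two molecules, from a public data set, recomputed alike, in which likewise a carbon-carbon bond forms, a hydrogen-nitrogen bond forms, a carbon-hydrogen bond breaks and a nitrogen-nitrogen double bond becomes a single bond. Of a structure only the changing bonds, and which of them have an atom in common, decide on membership; 9 non-hydrogen atoms is the largest member's size. Take the two molecules in turn. The first is an open chain: a methyl group on C6, C6 joined to N9, and N9 double-bonded to N3. C6 carries one hydrogen and a formal negative charge, N9 carries one hydrogen and a formal positive charge, and N3 carries one hydrogen. The second molecule is aminomethanol, a single carbon, C7, with an amino group, a hydroxyl group and two hydrogens, one of them H7. Two bonds form and one breaks. C7-H7 breaks, and H7 goes across to N3 in the new N3-H7 bond. C7-C6 forms, the new link between the two molecules. N9-N3 drops to a single bond. At the saddle point the reacting atoms C6, N9, N3, H7 and C7 form a ring of five atoms. In the product C6 bears the methyl group, one hydrogen, N9 and C7; C7 bears the amino group, the hydroxyl group, one hydrogen and C6; N9 bears one hydrogen, N3 bears two, the former H7 among them, and the formal charges are gone. Gas phase, electronic energies, barriers from the separated molecules; the geometries come from B3LYP-D3(BJ)/def2-SVP. +4.4 kcal/mol: by so much this step's barrier moves from B3LYP-D3(BJ)/def2-SVP, 33.4 kcal/mol, to ωB97M-V/def2-TZVP, 37.8 kcal/mol. The class's own record, 44 steps computed alike: a median move of +2.3 kcal/mol, eight of ten from +0.8 kcal/mol to +4.4 kcal/mol: this step lies at the upper edge of that span. Take the barrier at B3LYP-D3(BJ)/def2-SVP of a next step computed alike and add the median of its class; the barrier at ωB97M-V/def2-TZVP should lie within 2.1 kcal/mol of that: it held in eight of ten or more of these steps. Left as it stands, this step's 33.4 kcal/mol at B3LYP-D3(BJ)/def2-SVP lies 4.4 kcal/mol from its barrier at ωB97M-V/def2-TZVP; adding the median gives 35.7 kcal/mol and leaves 2.1 kcal/mol: within the allowance. The 44 steps counted include this step.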